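Student: In `C=[C:5]([O:4][N:7]=[CH2:1])[CH3:2]>>C=[C-:5]/[O+:4]=[N:7]\[CH2:1][CH3:2]`, how does a methyl group get from one carbon to another, and how high is the climb?

Tutor: Start with the bonds. C2-C1 forms, and C2-C5 breaks. C2 is the methyl carbon. In the reactant `[CH2:1]=[N:7][O:4][C:5](=C)[CH3:2]` it is attached to C5, the carbon that also carries O4 and a terminal methylene group. From C5 the chain runs through O4 and N7 to C1, a methylene carbon doubly bonded to the nitrogen. In the product `C=[C-:5]/[O+:4]=[N:7]\[CH2:1][CH3:2]` the methyl carbon is attached to C1 and makes an ethyl group on N7, while C5 is drawn with a negative formal charge and O4 with a positive one. The drawing also turns C1-N7 around: it drops to a single bond, while O4-N7 rises to a double bond. Count the atoms that take part: C2, C5, O4, N7 and C1. At the transition state the reacting atoms form a ring of five atoms.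

That leaves several open questions. How are the two bonds at C2 placed as the methyl group crosses? Where along the path does the transition state lie? How high is it?

Two conventions come before any number. For the bonds, by bond order is meant the Wiberg bond order in the IAO basis, by charge the IAO charge. For the heights, energies are given in electronic energy at B3LYP-D3(BJ)/def2-SVP in the gas phase, unless something else is named, and a barrier is counted from the minimum at the reactant end of the path.

Now walk the path from the reactant end and keep your eye on C2 and its two partners, C5 and C1. The place to look at is the start of the stretch of bond changes: 1% into the stretch of the path in which the bonds change, the electronic energy at B3LYP-D3(BJ)/def2-SVP in the gas phase stands at 30.1 kcal/mol above the minimum at the reactant end of the path; C2-C1 is 2.37 Å long (bond order 0.05), C2-C5 is 1.67 Å long (0.97).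

Next, ask about the midpoints of the two bond changes. In the calculation, C2-C1 is half changed at 55% of the stretch of the path in which the bonds change, and C2-C5 is half changed at 55% of that stretch. As for the shape of the whole event, along the path the bonds change in one stage.

Go on to the top of the profile and look again at the two distances from C2. Here 64% into the stretch of the path in which the bonds change, the electronic energy at B3LYP-D3(BJ)/def2-SVP in the gas phase stands at 86.3 kcal/mol above the minimum at the reactant end of the path; C2-C1 is 1.85 Å long (bond order 0.64), C2-C5 is 2.11 Å long (0.40). Is this point the saddle point itself? Yes: the transition state lies at 64% of the stretch of the path in which the bonds change. How do the two bonds compare there? By the computed bond orders, C2-C1 and C2-C5 are about equally far along at the transition state. And for its place between the two ends, judged by how far the bond changes have come, the transition state is late.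

What remains is your question about the height. For the methyl shift the path has a barrier in electronic energy above the minimum at the reactant end of the path at B3LYP-D3(BJ)/def2-SVP in the gas phase that comes to 86.3 kcal/mol. A second energy evaluation on the same geometries yields a barrier in electronic energy above the minimum at the reactant end of the path at ωB97M-V/def2-TZVP//B3LYP-D3(BJ)/def2-SVP in the gas phase that comes to 89.2 kcal/mol.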